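`CC(=O)N(C)[C:2]1=[CH:4][C:1](=O)[C:8]1(C)C`

One bond has to break and none has to form: C1-C8, in `CC(=O)N(C)[C:2]1=[CH:4][C:1](=O)[C:8]1(C)C>>CC(=O)N(C)[C:2]([CH:4]=[C:1]=O)=[C:8](C)C`. The step drawn here, read from left to right, is an electrocyclic ring opening of a cyclobutenone to a vinylketene.

The starting molecule holds a ring of four carbons, and the product holds no ring at all. C1 bears the ketone oxygen, C8 bears two methyl groups, C4 bears a hydrogen, and C2 bears the nitrogen, which itself carries a methyl group and an acetyl group. Reading the two drawings side by side, C4-C2 drops to a single bond, C1-C4 rises to a double bond, and C2-C8 rises to a double bond. C1 ends up double-bonded to both C4 and its oxygen.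

That leaves plenty to ask. How long is C1-C8 at the saddle point? How far have the ring bonds around it moved by then? Does charge pile up on either end of the breaking bond? How high is the climb, what does a surrounding medium do to it, and where does the step end?

Start with the breaking bond. The reactant has a C1-C8 distance of 1.58 Å at the reactant end of the path, and the saddle point has a C1-C8 distance of 2.15 Å at the transition state. Bond orders are Wiberg bond orders in the IAO basis and charges are IAO charges, at B3LYP-D3(BJ)/def2-SVP. For that same bond the calculation has a bond order of 0.36 for C1-C8 at the transition state, and C1-C8 has covered 63% of the way to its product bond order. Around the ring, the saddle point shows a bond order of 1.40 for C1-C4, a bond order of 1.27 for C2-C8 and a bond order of 1.27 for C4-C2. The saddle point is late, and along the path the bonds change in one stage.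

Now the two ends of the breaking bond. C1 carries a charge of 0.37 e on C1 at the reactant end of the path, then a charge of 0.40 e on C1 at the transition state. C8 carries a charge of -0.01 e on C8 at the reactant end of the path, then a charge of -0.07 e on C8 at the transition state.

Next comes the height of the climb, the number a synthetic chemist looks for. Unless something else is named, an energy here is an electronic energy at ωB97M-V/def2-TZVP on geometries from B3LYP-D3(BJ)/def2-SVP in the gas phase, and a barrier is counted from the reactant at its lowest located minimum. The calculation puts this step at a 30.1 kcal/mol barrier above the reactant at its lowest located minimum, in electronic energy at ωB97M-V/def2-TZVP//B3LYP-D3(BJ)/def2-SVP in the gas phase.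

And with a medium around the molecule? At B3LYP-D3(BJ)/def2-SVP, in electronic energy, the SMD (solvation model based on density) continuum model of toluene in place of the gas phase raises the barrier, counted from the reactant at its lowest located minimum, by 1.9 kcal/mol. At B3LYP-D3(BJ)/def2-SVP, in electronic energy, the SMD (solvation model based on density) continuum model of acetonitrile in place of the gas phase raises the barrier, counted from the reactant at its lowest located minimum, by 3.8 kcal/mol.

Last, the end of the step. The open-chain product `CC(=O)N(C)C(C=C=O)=C(C)C` stands at a reaction energy of 4.4 kcal/mol between the reactant and the product, each at its lowest located minimum, in electronic energy at ωB97M-V/def2-TZVP//B3LYP-D3(BJ)/def2-SVP in the gas phase.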